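`C[c:6]1[n:1][n:4][cH:2][n:3][n:5]1.CC(=O)N[CH:8]=[CH2:10]>>CC(=O)N[C@@H:8]1[C@:6]2(C)[N:1]=[N:4][C@@H:2]([N:3]=[N:5]2)[CH2:10]1`

`C[c:6]1[n:1][n:4][cH:2][n:3][n:5]1.[CH2:8]=[CH2:10]>>C[C@@:6]12[N:1]=[N:4][C@@H:2]([N:3]=[N:5]1)[CH2:10][CH2:8]2`

Taken from left to right as drawn, each of the two reactions is a Diels-Alder reaction of an azine with an alkene or allene.

The two reactions differ in one group: the acetamido member carries an acetamido group on C8, where the hydrogen member carries a hydrogen. On the left-hand side of each stand two molecules, an alkene and a methyl-substituted tetrazine, whose six-membered ring has four nitrogen atoms and two carbon atoms. The ring runs C6, N1, N4, C2, N3, N5, with the methyl group on C6 and a hydrogen on C2. The alkene has its double bond between C8 and C10. On the right-hand side of each stands one bicyclic molecule. Two bonds form, C6-C8 and C2-C10, and no bond is lost outright. C8-C10 drops to a single bond. C6-N5, N3-C2, C6-N1 and N4-C2 each drop to a single bond. N5-N3 and N1-N4 each rise to a double bond. C6 and C2 are now the bridgeheads, joined by three bridges: C8 and C10, N1 and N4, N5 and N3. The acetamido group is bonded through its nitrogen directly to C8, an atom whose bonds change, on both sides of its reaction. On the right-hand side, C8 is the bridge carbon joined to C6, the bridgehead that bears the methyl group.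

A reaction energy is, for both members, the difference between the separate, relaxed molecules of the two sides, left-hand side subtracted from right-hand side; the same structures, those optimised in the gas phase, are used in both media; only the medium changes; the reaction energies stay electronic and at B3LYP-D3(BJ)/def2-SVP; reaction energies are ranked with their signs, the more negative being the lower, and not ranked at 1.0 kcal/mol or less apart.

The reaction energies in the gas phase are -19.1 kcal/mol (the acetamido member) and -24.9 kcal/mol (the hydrogen member): a difference of 5.8 kcal/mol, and the hydrogen member lies lower.

The acetamido member has a reaction energy of -17.7 kcal/mol in a conductor-like polarizable continuum model of acetonitrile, the hydrogen member one of -24.8 kcal/mol; the two differ by 7.1 kcal/mol, with the hydrogen member the lower.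

The hydrogen member's reaction energy less the acetamido member's equals the energy of an exchange on paper, in which the hydrogen member's reaction runs forwards and the acetamido member's backwards.

The shifts from the gas phase to the conductor-like model of acetonitrile are +1.4 kcal/mol (the acetamido member) and +0.1 kcal/mol (the hydrogen member); the difference reads -5.8 kcal/mol in the gas phase and -7.1 kcal/mol in the conductor-like model of acetonitrile and so changes by 1.3 kcal/mol.

Within the class (319 counted pairs from 277 reactions), a reaction energy shifts by 1.5 kcal/mol in the median, a difference by 0.7 kcal/mol (sizes only); eight in ten differences change by 1.3 kcal/mol at most; of 233 pairs with a lower member in the gas phase, that member is still the lower in the conductor-like model of acetonitrile in 207, the other one in none, and the call is too close in 26; the pairs counted for the class include this pair.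

Looking ahead to the next pair of this class, estimate the difference in the conductor-like model of acetonitrile by the one in the gas phase; eight times out of ten the two lie within 1.3 kcal/mol; in 207 of the 233 ranked pairs the lower member stays the same; one reaction energy alone shifts by 1.5 kcal/mol in the median, at least double the 0.7 kcal/mol of a difference; what is measured is the change of medium, not the error of the continuum model.

The rule, applied to this pair, misses by 1.3 kcal/mol, within the 1.3 kcal/mol allowed; in the gas phase as in the conductor-like model of acetonitrile, the lower reaction energy belongs to the hydrogen member.

How often such an estimate holds was counted on some computed cases of the class; for further cases it may hold less often.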